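Three bonds have to change in `N#C[C:6]1([N+:1](=[O:5])[O-:2])CC[CH2:3]1>>N#C[C:6]1=[CH:3]CC1.[N:1](=[O:5])[OH:2]`: H3-O2 forms, while H3-C3 and C6-N1 break. As drawn, from left to right, this step is a five-centre loss of nitrous acid from a nitroalkane. The reactant, `N#C[C:6]1([N+:1](=[O:5])[O-:2])CC[CH2:3]1`, is a four-membered carbon ring with a cyano group and a nitro group on one and the same ring carbon. That carbon is C6, and its ring neighbour C3 bears the hydrogen H3. The nitro nitrogen N1 stays bonded to O2, so the departing fragment takes the hydrogen onto one of its own oxygens and leaves as `O=NO`. C3-C6 rises to a double bond. The cyano group stays on C6 in `N#CC1=CCC1`, and the ring stays closed.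

Several questions stand open at this point. How high is the saddle point of this step? From which point on the energy surface does the count begin? How far does the number move when the structures are kept and the energy alone is taken at other levels? Does a continuum medium move it? And where, in energy, does the step end?

Throughout this discussion, unless something else is named, an energy here is an electronic energy at ωB97M-V/def2-TZVP on geometries from B3LYP-D3(BJ)/def2-SVP in the gas phase and a barrier is counted from the reactant at its lowest located minimum. The calculation gives a barrier that comes to 49.0 kcal/mol in electronic energy above the reactant at its lowest located minimum at ωB97M-V/def2-TZVP//B3LYP-D3(BJ)/def2-SVP in the gas phase.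

The count can open at two places: the reactant at its lowest located minimum, or the minimum at the reactant end of the path. Taken from the second of these, the step has a barrier that comes to 49.0 kcal/mol in electronic energy above the minimum at the reactant end of the path at ωB97M-V/def2-TZVP//B3LYP-D3(BJ)/def2-SVP in the gas phase.

The next question concerns the level of theory, with the structures held as they are. Keeping the structures of the saddle point and of the minima on both sides as B3LYP-D3(BJ)/def2-SVP gave them, the barrier in electronic energy above the reactant at its lowest located minimum in the gas phase is 44.1 kcal/mol at B3LYP-D3(BJ)/def2-SVP, 49.4 kcal/mol at M06-2X/6-311+G(d,p), 49.9 kcal/mol at M06-2X/def2-TZVP, 46.7 kcal/mol at PBE0-D3(BJ)/def2-SVP and 49.0 kcal/mol at ωB97M-V/def2-TZVP. Three shifts against the level that produced the geometries belong beside these values. For the first, with B3LYP-D3(BJ)/def2-SVP as the reference, PBE0-D3(BJ)/def2-SVP//B3LYP-D3(BJ)/def2-SVP gives a barrier, counted from the reactant at its lowest located minimum, that is 2.6 kcal/mol higher, in electronic energy in the gas phase. For the second, with B3LYP-D3(BJ)/def2-SVP as the reference, M06-2X/6-311+G(d,p)//B3LYP-D3(BJ)/def2-SVP gives a barrier, counted from the reactant at its lowest located minimum, that is 5.3 kcal/mol higher, in electronic energy in the gas phase. For the third, with B3LYP-D3(BJ)/def2-SVP as the reference, M06-2X/def2-TZVP//B3LYP-D3(BJ)/def2-SVP gives a barrier, counted from the reactant at its lowest located minimum, that is 5.8 kcal/mol higher, in electronic energy in the gas phase.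

Four further shifts close this survey of the barrier. For the first, going from the gas phase to the SMD (solvation model based on density) continuum model of toluene at B3LYP-D3(BJ)/def2-SVP, in electronic energy, moves the barrier, counted from the reactant at its lowest located minimum, by 0.2 kcal/mol: the two values count as about the same. For the second, going from the gas phase to a conductor-like polarizable continuum model of toluene at B3LYP-D3(BJ)/def2-SVP, in electronic energy, moves the barrier, counted from the reactant at its lowest located minimum, by 0.5 kcal/mol: the two values count as about the same. For the third, going from the gas phase to a conductor-like polarizable continuum model of acetonitrile at B3LYP-D3(BJ)/def2-SVP, in electronic energy, moves the barrier, counted from the reactant at its lowest located minimum, by 0.8 kcal/mol: the two values count as about the same. For the fourth, going from the gas phase to the SMD (solvation model based on density) continuum model of acetonitrile at B3LYP-D3(BJ)/def2-SVP, in electronic energy, moves the barrier, counted from the reactant at its lowest located minimum, by 0.9 kcal/mol: the two values count as about the same.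

Where the step leads is the remaining question. The step has a reaction energy that comes to 16.6 kcal/mol in electronic energy between the minima at the two ends of the path at B3LYP-D3(BJ)/def2-SVP in the gas phase. The path has a reaction energy that comes to 13.6 kcal/mol in electronic energy between the minima at the two ends of the path at ωB97M-V/def2-TZVP//B3LYP-D3(BJ)/def2-SVP in the gas phase.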